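Student: How does this hydrazine fall apart into acetaldehyde and an ylide, and where along the way do the bonds change?

Start with the drawing of the reactant, `C[C:3](=O)[CH:2](C)[NH:7][NH:9]C`. C2 is a carbon with four different neighbours: a methyl group, a hydrogen, the acetyl carbon C3 and the nitrogen N7. C3 carries the carbonyl oxygen and a methyl group of its own. N7 has one hydrogen and is joined to N9, and N9 holds a methyl group and the hydrogen H9. The products are `C/[N:9]=[NH+:7]/[CH-:2]C` and `C[CH:3]=O`. Reading one side against the other, C2-C3 breaks, N9-H9 breaks, and C3-H9 forms. The atoms C3, C2, N7, N9 and H9 make up a ring of five at the transition state. In the nitrogen fragment as drawn, C2 bears a formal negative charge, N7 a formal positive charge, and N7-N9 rises to a double bond.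

What would one expect from the structures alone? The forecaster reasoned that the separated charges of the nitrogen fragment should make the product costly compared with the reactant. On that ground it expected the transition state to be late and the barrier to be that of an unassisted cleavage between two carbons. The forecaster thought that N9 would let go of its hydrogen as soon as N7 took on double-bond character, so that N9-H9 would change before C3-H9. It reasoned that the cleavage of the heavy atoms and the delivery of the hydrogen would not keep pace, so the path should show two stages.

Now walk along the path. Two conventions come in here: the level is B3LYP-D3(BJ)/def2-SVP in the gas phase and the energies are given in electronic energy, unless something else is named; a barrier is counted from the minimum at the reactant end of the path; and by bond order is meant the Wiberg bond order in the IAO basis, by charge the IAO charge.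

Look at the hydrogen on the way up, and ask which of its two partners holds it. The calculation gives this answer: 26% into the stretch of the path in which the bonds change, the electronic energy at B3LYP-D3(BJ)/def2-SVP in the gas phase stands at 36.7 kcal/mol above the minimum at the reactant end of the path; C3-H9 is 1.80 Å long (bond order 0.09), C2-C3 is 1.94 Å long (0.68), N9-H9 is 1.05 Å long (0.82).

Where does the top of the path lie? In the calculation, the transition state comes at 46% of the stretch of the path in which the bonds change. On the position, the blind forecast that the transition state would be late does not hold: judged by how far the bond changes have come, the transition state is central.

The height of that top comes out as a 55.6 kcal/mol barrier in electronic energy above the minimum at the reactant end of the path at B3LYP-D3(BJ)/def2-SVP in the gas phase. Single-point energies on the same geometries give a 64.9 kcal/mol barrier in electronic energy above the minimum at the reactant end of the path at ωB97M-V/def2-TZVP//B3LYP-D3(BJ)/def2-SVP in the gas phase. On the height, the blind forecast of 55.0 kcal/mol for the barrier in electronic energy above the minimum at the reactant end of the path at B3LYP-D3(BJ)/def2-SVP in the gas phase came out 0.6 kcal/mol too low, which counts as a hit.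

Next, the sequence of the three bonds. For the hydrogen's bond to carbon, C3-H9 reaches half of its change at 43% of the stretch of the path in which the bonds change, and for its bond to nitrogen, N9-H9 reaches half of its change at 43% of that stretch. For the bond between the carbons, C2-C3 reaches half of its change at 44% of that stretch. At the top itself, C3-H9 and N9-H9 are about equally far along at the transition state. On the sequence, the blind forecast that N9-H9 would change before C3-H9 along the path stays open: the calculation does not settle it. On the shape of the path, the forecast that the path would run in two stages does not hold: the path has a single stage.

Finally, go past the top and look at the same three bonds once again, above all at where H9 now sits and at what still joins the two fragments. The calculation finds that 76% into the stretch of the path in which the bonds change, the electronic energy at B3LYP-D3(BJ)/def2-SVP in the gas phase stands at 47.2 kcal/mol above the minimum at the reactant end of the path; C3-H9 is 1.12 Å long (bond order 0.82), C2-C3 is 2.32 Å long (0.15), N9-H9 is 1.81 Å long (0.09).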